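Question: for `O=[C:7]1[CH:6]=[C:2](C(F)(F)F)[C@H:8]1c1ccco1>>O=[C:7]=[CH:6]/[C:2](C(F)(F)F)=[CH:8]\c1ccco1`, which bonds change between the labelled atoms, how far does the barrier of this step differ between two calculations on one set of geometries, and what is there to allow for on a next step of its class?

As drawn, C2 carries the trifluoromethyl group, and C8 carries one hydrogen and a furan ring, joined through the furan carbon next to the furan oxygen. C6 carries one hydrogen, and C7 is the carbonyl carbon with its oxygen. The step drawn here, read from left to right, is an electrocyclic ring opening of a cyclobutenone to a vinylketene.

The reactant holds two rings, a four-membered carbocycle and the furan, linked by the single bond from C8 to the furan. The carbocycle runs C7, C6, C2, C8 and back to C7, with its one carbon-carbon double bond between C6 and C2. C8 is the one stereocentre of the reactant.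

One bond breaks: C7-C8 is lost, and with it the four-membered ring opens. The furan ring is drawn the same on both sides of the arrow. The three other changes lie between atoms that stay bonded. C7-C6 rises to a double bond. C2-C8 rises to a double bond. C6-C2 drops to a single bond.

The product is an open chain. C7 now bears its oxygen and C6 by two double bonds, the ketene unit, and C8 is now a vinylic carbon and no stereocentre. The new double bond C2-C8 is drawn with the furan ring and C6 on the same side.

Both barriers are electronic energies in the gas phase, counted from the minimum at the reactant end of the path, on geometries from B3LYP-D3(BJ)/def2-SVP. From B3LYP-D3(BJ)/def2-SVP to ωB97M-V/def2-TZVP this step's barrier goes from 24.6 kcal/mol to 28.8 kcal/mol: by +4.2 kcal/mol. Of its class 95 steps are computed alike: for them that move has a median of +4.1 kcal/mol, and eight of ten lie between +2.9 kcal/mol and +5.1 kcal/mol: this step lies inside that span. A next step of this class computed alike: its barrier at B3LYP-D3(BJ)/def2-SVP plus the class's median, give or take 1.2 kcal/mol, is what to expect at ωB97M-V/def2-TZVP: it held in eight of ten or more of these steps. For this step too the sum came within the allowance: 28.7 kcal/mol, 0.1 kcal/mol from its barrier at ωB97M-V/def2-TZVP; with nothing added the two barriers lie 4.2 kcal/mol apart; this step is itself among the 95 steps counted.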